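Exam question: which bonds have to be made and broken in `CCC(=O)[C@@H:9]([CH:7]=[CH2:8])[O:6][C:5]#[N:3]>>CCC(=O)/[CH:9]=[CH:7]/[CH2:8][N:3]=[C:5]=[O:6]`, and what barrier does the calculation give for that step? The step drawn here, read from left to right, is a [3,3]-sigmatropic rearrangement of an allylic cyanate or thiocyanate to an isocyanate or isothiocyanate.

The bond to be made is N3-C8 and the bond to be broken is O6-C9; four further bonds change their order along the chain of atoms that joins these two. The reactant, `[CH2:8]=[CH:7][C@@H:9]([O:6][C:5]#[N:3])C(=O)CC`, is an open-chain ethyl ketone. Its carbon C9 is a stereocentre and bears one hydrogen, the ketone carbonyl group, the vinyl group of C7 and C8, and O6. O6 links C9 to C5, and C5 is triply bonded to the terminal atom N3, which bears nothing else. C7 bears one hydrogen, and C8 is the methylene end of the vinyl group, doubly bonded to C7. The ethyl group and the ketone carbonyl group hold none of the changing bonds.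

In the same step, C5-O6 rises to a double bond and N3-C5 drops to a double bond, while C9-C7 rises to a double bond and C7-C8 drops to a single bond. At the saddle point the reacting atoms N3, C5, O6, C9, C7 and C8 form a ring of six atoms, with the ketone carbonyl group s-cis to the forming double bond C9-C7. The product, `CCC(=O)/[CH:9]=[CH:7]/[CH2:8][N:3]=[C:5]=[O:6]`, is again an open chain. New in it are the isocyanate group on the methylene carbon C8 and the double bond C9-C7, drawn trans, and C9 is no longer a stereocentre.

Geometries from B3LYP-D3(BJ)/def2-SVP; on them electronic energies in the gas phase, barriers from the reactant at its lowest located minimum. This step's barrier reads 12.3 kcal/mol at B3LYP-D3(BJ)/def2-SVP and 10.7 kcal/mol at B3LYP-D3(BJ)/def2-TZVP, a move by -1.6 kcal/mol. Over 165 steps of the class, computed alike, that change has a median of -2.1 kcal/mol; its middle eight tenths run from -2.6 kcal/mol to -0.8 kcal/mol: this step lies inside that span. For a next step of this class computed alike: add the class's median to the barrier at B3LYP-D3(BJ)/def2-SVP and allow for 1.3 kcal/mol: so near the sum came to the barrier at B3LYP-D3(BJ)/def2-TZVP in eight of ten or more of these steps. For this step the sum is 10.2 kcal/mol and the barrier at B3LYP-D3(BJ)/def2-TZVP 10.7 kcal/mol: 0.5 kcal/mol apart, within the allowance.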